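`O=[S:7]1(=O)[CH2:5][CH:3]=[CH:4][C:6](Oc2ccccc2)=[CH:8][CH2:9]1`

S7 carries two oxygens and sits between two methylene carbons, C5 and C9, in the reaction as drawn: `O=[S:7]1(=O)[CH2:5][CH:3]=[CH:4][C:6](Oc2ccccc2)=[CH:8][CH2:9]1>>O=[S:7]=O.c1ccc(O/[C:6](=[CH:4]/[CH:3]=[CH2:5])[CH:8]=[CH2:9])cc1`. The step drawn here, read from left to right, is a cheletropic loss of sulfur dioxide from a 2,7-dihydrothiepine 1,1-dioxide to a hexa-1,3,5-triene whose middle double bond is cis along the chain.

The reactant is a seven-membered ring of S7 and six carbons. From S7 the ring runs through C5, C3, C4, C6, C8 and C9 and closes back on S7. C3 and C4 share a double bond, C6 and C8 share another, and a single bond joins C4 to C6. C5 and C9 each bear two hydrogens, and each has a doubly bonded carbon as its neighbour in the ring: C3 for C5, C8 for C9. C3, C4 and C8 bear one hydrogen each. C6 bears no hydrogen; it carries a phenoxy group, bonded through the oxygen.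

C5-S7 breaks and C9-S7 breaks, in the same step, and the ring opens. S7 and its two oxygens become `O=S=O`, a molecule of its own with no carbon on sulfur. C5-C3 rises to a double bond, C4-C6 rises to a double bond and C8-C9 rises to a double bond. C3-C4 drops to a single bond and C6-C8 drops to a single bond. The triene `[CH2:5]=[CH:3]/[CH:4]=[C:6](\[CH:8]=[CH2:9])Oc1ccccc1` has C5 and C9 as its two chain ends, and the phenoxy group stands on C6 of its middle double bond.

Both barriers count from the reactant at its lowest located minimum, at B3LYP-D3(BJ)/def2-SVP in the gas phase, with geometries and harmonic frequencies of that level; in this class one molecule passes through the saddle point. To the electronic barrier is added the change in zero-point energy, the energy that a molecule's vibrations keep even at absolute zero. This step's barrier goes from 19.2 kcal/mol in electronic energy to 16.5 kcal/mol with zero-point energy: by -2.7 kcal/mol. -2.7 kcal/mol is the median correction over 109 of the class's steps, and -3.0 kcal/mol to -2.5 kcal/mol holds four in five of them; the step told here lies inside that range. An estimate for a further step of the class: its electronic barrier with 2.7 kcal/mol taken off, give or take 0.3 kcal/mol; at least four counted steps in five bear that out. Checked on this step itself: 16.5 kcal/mol from the rule, 16.5 kcal/mol from the calculation, a distance of 0.0 kcal/mol, inside the margin. On the same geometries the more reliable ωB97M-V/def2-TZVP gives this step an electronic barrier of 36.2 kcal/mol.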